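Let us put the step on the board: `c1cc(-c2c(C)[nH]c3-c(nc([O-])n3)c2)cc[n+]1[O-:1].C[CH2:8][Br:2]>>Cc1c(-c2cc[n+]([O:1][CH2:8]C)cc2)cc2-c(nc([O-])n2)[nH]1.[Br-:2]`. We read the neighbourhood of the reacting atoms. O1 carries a formal negative charge and sits on a ring nitrogen with a formal positive charge. C8 is a methylene carbon with a methyl group on one side and Br2 on the other. The substrate holds a second oxygen with a formal negative charge, out on the fused rings, and that oxygen appears unchanged on both sides of the arrow.

Now we compare the two sides. On the right, O1 is bonded to C8, and bromide stands alone. So O1-C8 forms and C8-Br2 breaks, and these are the only two bonds on our list. As drawn, the substrate has a net negative charge and the bromoethane has none; on the right, the net negative charge sits on the bromide.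

The step is an SN2 attack on an alkyl halide by an anion.

We have several open questions. How long are the two bonds at the saddle point? How much bonding does each one hold there? Which way does charge go between the partners? What is the barrier, and where does the step finish?

We take the geometries in turn. The bromoethane shows C8-Br2 measuring 1.97 Å at the path's reactant end. The new bond in the product shows O1-C8 of length 1.46 Å at the product end. For the two bonds in play, the calculation has lengths of 1.89 Å for O1-C8 and 2.57 Å for C8-Br2 at the saddle point.

How much bonding do those two contacts hold? For this question, note that bond orders (Wiberg) and charges are those of GFN2-xTB. The optimised structure has O1-C8 with a bond order of 0.43 at the saddle point and C8-Br2 with a bond order of 0.41.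

Which partner gives up charge? We find that the substrate has given up charge at the saddle point, and the bromoethane has taken up charge at the transition state.

We turn to the energies. For these, energies are gas-phase free energy (1 atm, 298 K, low modes treated after Grimme), counted from the isolated molecules, save where noted. The neural network potential OrbMol v2 yielded both energies and geometries.

How high is the climb? The calculation arrives at a 28.2 kcal/mol barrier. One initial conformer underlies the barrier.

And where does the step finish? For the two sides we have a reaction energy of 38.2 kcal/mol, between the separate, relaxed molecules of both sides. The potential approximates ωB97M-V/def2-TZVPD.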